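Two paths start from one molecule, `CO[C@H:7]1[C:3](=O)[CH:4]=[C:9]1c1cccc(C#N)c1`, and both break the same ring bond. The ring holds four atoms. C3 carries the carbonyl oxygen, C4 and C9 share the ring double bond, C7 bears the methoxy group and one hydrogen, and C9 bears the benzene ring with its cyano group. C7 closes the ring through its bonds to C3 and C9.

Which bonds change on the way out of this ring? The reaction as drawn is `CO[C@H:7]1[C:3](=O)[CH:4]=[C:9]1c1cccc(C#N)c1>>CO/[CH:7]=[C:9](/c1cccc(C#N)c1)[CH:4]=[C:3]=O`. C3-C7 breaks and the ring opens to a chain. C3-C4 rises to a double bond, C3 keeps its double bond to oxygen, and a ketene end appears. C9-C7 rises to a double bond, and C4-C9 drops to a single bond.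

What then separates the two paths, if the bonds are alike? Only the name of the new alkene. The E-alkene path ends at `CO/[CH:7]=[C:9](\[CH:4]=[C:3]=O)c1cccc(C#N)c1`, the Z-alkene path at `CO/[CH:7]=[C:9](/[CH:4]=[C:3]=O)c1cccc(C#N)c1`. On C7 stand the methoxy group and a hydrogen, on C9 the benzene ring and the ketene arm, and these two arms trade places across the double bond from one product to the other. Three questions stay open. Where on each path does the transition state stand, how high is each barrier above the shared reactant, and what energy does each product come to?

Take the transition states. By bond order is meant the Wiberg bond order in the IAO basis, at B3LYP-D3(BJ)/def2-SVP. Where does each saddle point stand between reactant and product? In the calculation, the transition state is central in both paths. And how far has the breaking bond gone at each of them? Set side by side, the two paths are about the same in the C3-C7 distance and the share of its change in bond order that C3-C7 has made, all at the transition state.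

Next comes the height of each saddle point above the shared reactant. What follows is electronic energy at ωB97M-V/def2-TZVP on geometries from B3LYP-D3(BJ)/def2-SVP in the gas phase wherever nothing else is named, with each barrier counted from the reactant at its lowest located minimum. For the two optimised saddle points, from the Z-alkene path to the E-alkene path the barrier in electronic energy above the reactant at its lowest located minimum at ωB97M-V/def2-TZVP//B3LYP-D3(BJ)/def2-SVP in the gas phase goes up by 11.9 kcal/mol, from 25.1 kcal/mol to 37.0 kcal/mol. As the verdict on the pair, the Z-alkene path is favoured over the E-alkene path, of the paths computed.

What about the two products themselves, with their arms on opposite sides of the new double bond? For these end points, the reaction energy in electronic energy between the reactant and the product, each at its lowest located minimum at ωB97M-V/def2-TZVP//B3LYP-D3(BJ)/def2-SVP in the gas phase on the E-alkene path, -2.7 kcal/mol, is lower than that on the Z-alkene path, 0.0 kcal/mol.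

One comparison remains, with the method that produced the geometries. With that method alone, the barrier in electronic energy above the reactant at its lowest located minimum at B3LYP-D3(BJ)/def2-SVP in the gas phase on the E-alkene path, 32.9 kcal/mol, is higher than that on the Z-alkene path, 21.4 kcal/mol.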